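`C=C/[CH:2]=[CH:6]\[CH:1]=[CH:7]/[CH2:9]C1CCC1>>C=C[CH2:2]/[CH:6]=[CH:1]\[CH:7]=[CH:9]\C1CCC1`

`C=C/[CH:2]=[CH:6]\[CH:1]=[CH:7]/[CH2:9]c1ccc(C)cc1>>C=C[CH2:2]/[CH:6]=[CH:1]\[CH:7]=[CH:9]\c1ccc(C)cc1`

Each of the two reactions drawn here, read from left to right, is a [1,5]-sigmatropic hydrogen shift.

Same in both: an open chain with three conjugated double bonds. It starts at a vinyl end joined to C2. C6-C2 and C7-C1 are the two other double bonds, with C1-C6 as the single bond between them. C7 is joined by a single bond to C9, a methylene carbon at the end of the chain, and one of its two hydrogens is named H9. In the same step, H9-C9 breaks and H9-C2 forms. Along the chain between those two carbons, the bonds swap: C9-C7 rises to a double bond, C1-C6 rises to a double bond, C7-C1 drops to a single bond and C6-C2 drops to a single bond.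

The one group that changes sits directly on C9, an atom that loses H9 and takes on a new double bond. The cyclobutyl member carries a saturated four-membered carbon ring there. The 4-methylphenyl member carries a benzene ring with a methyl group para to the point of attachment. In each product, C2 is a methylene carbon holding the vinyl end, C1-C6 and C9-C7 are the double bonds of a conjugated diene, and the group on C9 stands at the end of that diene.

Gaps of 1.0 kcal/mol or less are left uncalled; each structure is the one optimised in the gas phase, with the solvent model added by a single-point calculation; the numbers compared are electronic energies at B3LYP-D3(BJ)/def2-SVP; a barrier means, for both members, the height above the reactant at its lowest located minimum.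

In the gas phase one finds a barrier of 39.7 kcal/mol for the cyclobutyl member and of 35.9 kcal/mol for the 4-methylphenyl member: the two lie 3.8 kcal/mol apart, and the 4-methylphenyl member has the lower barrier.

For the cyclobutyl member the barrier in a conductor-like polarizable continuum model of acetonitrile is 40.6 kcal/mol, for the 4-methylphenyl member it is 36.7 kcal/mol: the two lie 3.9 kcal/mol apart, and the 4-methylphenyl member has the lower barrier.

The change from the gas phase to the conductor-like model of acetonitrile moves the cyclobutyl member's barrier by +0.9 kcal/mol and the 4-methylphenyl member's by +0.8 kcal/mol; with its sign, as the 4-methylphenyl member's barrier less the cyclobutyl member's, the gap reads -3.8 kcal/mol and then -3.9 kcal/mol: a move of 0.1 kcal/mol.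

Over 243 counted pairs, made of 139 reactions of this class, the same change of medium moves a barrier by 0.6 kcal/mol in the median and a pair's gap by 0.1 kcal/mol, sizes without sign; eight of ten gaps move by 0.4 kcal/mol or less; of the 113 pairs with a called gap in the gas phase the order is the same in the conductor-like model of acetonitrile for 105, the other way round for none and too close to call for 8; this pair is one of those counted.

When a further pair of the class is taken up, carry the gap over from the gas phase to the conductor-like model of acetonitrile unchanged and allow 0.4 kcal/mol, which covers eight cases of ten; a single barrier is another matter: its median move, 0.6 kcal/mol, is at least twice the gap's, 0.1 kcal/mol; what is counted is what the change of medium does to a pair's gap, not the error of the continuum model.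

The gap of this pair moves by 0.1 kcal/mol, which lies within the 0.4 kcal/mol that covers eight cases of ten; the order of the two holds, with the 4-methylphenyl member the lower in the gas phase as in the conductor-like model of acetonitrile.

How often such an estimate holds was counted on some computed cases of the class; for further cases it may hold less often.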